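How far does the barrier of this step differ from one level of theory to the next, for `Fc1c(F)c(F)c([N:5]=[N+:3]=[N-:9])c(F)c1F.O=C1OC[CH:1]=[CH:4]1>>O=C1OC[C@@H:1]2[N:9]=[N:3][N:5](c3c(F)c(F)c(F)c(F)c3F)[C@H:4]12`?

Let us begin with the bonds. N5-C4 and N9-C1 form. N5 is the azide nitrogen that carries the pentafluorophenyl ring, N3 is the central nitrogen and N9 is the terminal one. C4 is the alkene carbon joined to the carbonyl carbon, and C1 is the alkene carbon joined to the methylene carbon of the lactone ring. No bond is drawn as breaking outright. C4-C1 drops to a single bond, and N5-N3 drops to a single bond. The step drawn here, read from left to right, is a 1,3-dipolar cycloaddition of an azide to an alkene. At the saddle point the reacting atoms form a ring of five atoms. That saddle point and the minima on both sides were optimised at B3LYP-D3(BJ)/def2-SVP, and every other level here is a single point on those geometries.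

Two questions stand open. How high is the barrier at the geometry's own level, and what does each other level give for this saddle point?

Unless the sentence names something else, read every energy as electronic energy at B3LYP-D3(BJ)/def2-SVP in the gas phase and every barrier as measured from the separated molecules. The geometry's own level supplies a 10.3 kcal/mol barrier at B3LYP-D3(BJ)/def2-SVP in the gas phase, in electronic energy, above the separated molecules and a reaction energy of -23.4 kcal/mol at B3LYP-D3(BJ)/def2-SVP in the gas phase, in electronic energy, between the separate, relaxed molecules of the two sides.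

Keep the functional and take the other basis set. This single point carries a 9.1 kcal/mol barrier at B3LYP-D3(BJ)/6-31G(d)//B3LYP-D3(BJ)/def2-SVP in the gas phase, in electronic energy, above the separated molecules and a reaction energy of -25.1 kcal/mol at B3LYP-D3(BJ)/6-31G(d)//B3LYP-D3(BJ)/def2-SVP in the gas phase, in electronic energy, between the separate, relaxed molecules of the two sides. With B3LYP-D3(BJ)/def2-SVP as the reference, B3LYP-D3(BJ)/6-31G(d)//B3LYP-D3(BJ)/def2-SVP gives a barrier, counted from the separated molecules, that is 1.2 kcal/mol lower, in electronic energy in the gas phase.

Now take B3LYP/def2-SVP and B3LYP/6-31G(d), one basis set after the other. The calculation finds a 19.3 kcal/mol barrier at B3LYP/def2-SVP//B3LYP-D3(BJ)/def2-SVP in the gas phase, in electronic energy, above the separated molecules and a reaction energy of -15.3 kcal/mol at B3LYP/def2-SVP//B3LYP-D3(BJ)/def2-SVP in the gas phase, in electronic energy, between the separate, relaxed molecules of the two sides. With B3LYP-D3(BJ)/def2-SVP as the reference, B3LYP/def2-SVP//B3LYP-D3(BJ)/def2-SVP gives a barrier, counted from the separated molecules, that is 9.0 kcal/mol higher, in electronic energy in the gas phase. The other basis set brings an 18.0 kcal/mol barrier at B3LYP/6-31G(d)//B3LYP-D3(BJ)/def2-SVP in the gas phase, in electronic energy, above the separated molecules and a reaction energy of -17.0 kcal/mol at B3LYP/6-31G(d)//B3LYP-D3(BJ)/def2-SVP in the gas phase, in electronic energy, between the separate, relaxed molecules of the two sides. With B3LYP-D3(BJ)/def2-SVP as the reference, B3LYP/6-31G(d)//B3LYP-D3(BJ)/def2-SVP gives a barrier, counted from the separated molecules, that is 7.7 kcal/mol higher, in electronic energy in the gas phase.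

Two further levels remain, PBE0-D3(BJ)/def2-SVP and M06-2X/6-311+G(d,p). The first of them yields a 10.2 kcal/mol barrier at PBE0-D3(BJ)/def2-SVP//B3LYP-D3(BJ)/def2-SVP in the gas phase, in electronic energy, above the separated molecules and a reaction energy of -30.3 kcal/mol at PBE0-D3(BJ)/def2-SVP//B3LYP-D3(BJ)/def2-SVP in the gas phase, in electronic energy, between the separate, relaxed molecules of the two sides. With B3LYP-D3(BJ)/def2-SVP as the reference, PBE0-D3(BJ)/def2-SVP//B3LYP-D3(BJ)/def2-SVP moves the barrier, counted from the separated molecules, by no more than 0.1 kcal/mol, in electronic energy in the gas phase: the two values count as about the same. The second of them yields a 15.9 kcal/mol barrier at M06-2X/6-311+G(d,p)//B3LYP-D3(BJ)/def2-SVP in the gas phase, in electronic energy, above the separated molecules and a reaction energy of -26.3 kcal/mol at M06-2X/6-311+G(d,p)//B3LYP-D3(BJ)/def2-SVP in the gas phase, in electronic energy, between the separate, relaxed molecules of the two sides. With B3LYP-D3(BJ)/def2-SVP as the reference, M06-2X/6-311+G(d,p)//B3LYP-D3(BJ)/def2-SVP gives a barrier, counted from the separated molecules, that is 5.6 kcal/mol higher, in electronic energy in the gas phase.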